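`Fc1ccc([C@@H:8]2[CH2:2][CH:1]=[N:4]2)cc1>>Fc1ccc(/[CH:8]=[N:4]/[CH:1]=[CH2:2])cc1`

`c1ccc([C@H:8]2[N:4]=[CH:1][CH2:2]2)nc1>>c1ccc(/[CH:8]=[N:4]/[CH:1]=[CH2:2])nc1`

The two reactions drawn here belong to one class: read from left to right, each is a four-electron ring opening of a 1-azetine.

The single change between the two structures is the aryl group on C8. The 4-fluorophenyl member carries a benzene ring with fluorine para to the ring carbon bonded to C8, and the 2-pyridyl member carries a pyridine ring bonded to C8 through the carbon next to the pyridine nitrogen. Each reactant contains a four-membered ring of three carbons and one nitrogen. Around this ring, C1 is a carbon with one hydrogen and a double bond to N4, C2 is a methylene carbon, and C8 is a saturated carbon bearing one hydrogen and the aryl group. In both members, C2-C8 breaks, and no bond forms between atoms that were unbonded. In the same step, C2-C1 rises to a double bond, N4-C8 rises to a double bond, and C1-N4 drops to a single bond. The varied group therefore sits directly on an atom of the breaking bond. Each product is an open-chain vinyl imine: the aryl group stands on C8, then come N4, C1 and the terminal methylene carbon C2, with the aryl group and C1 drawn trans across N4-C8.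

A barrier means, for both members, the height above the reactant at its lowest located minimum; the geometries come from B3LYP-D3(BJ)/def2-SVP for both levels; electronic energy and the gas phase hold for every barrier here; a gap is called only where it is larger than 1.0 kcal/mol. For the 4-fluorophenyl member the barrier at B3LYP-D3(BJ)/def2-SVP is 25.5 kcal/mol, for the 2-pyridyl member it is 27.4 kcal/mol; the 4-fluorophenyl member's is the lower by 1.9 kcal/mol. The 4-fluorophenyl member's barrier stands at 24.0 kcal/mol and the 2-pyridyl member's at 26.0 kcal/mol at B3LYP-D3(BJ)/def2-TZVP, a gap of 2.0 kcal/mol with the 4-fluorophenyl member as the lower. Between B3LYP-D3(BJ)/def2-SVP and B3LYP-D3(BJ)/def2-TZVP the two barriers move by -1.5 kcal/mol (the 4-fluorophenyl member) and -1.4 kcal/mol (the 2-pyridyl member): the gap (the 2-pyridyl member's barrier less the 4-fluorophenyl member's) goes from +1.9 kcal/mol to +2.0 kcal/mol and so moves by 0.1 kcal/mol. Taking the counted pairs of the class together, 399 pairs of 336 reactions, barriers move by 1.3 kcal/mol in the median, gaps by 0.3 kcal/mol, each taken without its sign; in eight of ten pairs the gap moves by 1.0 kcal/mol at most; counted over the 266 pairs whose gap is called at B3LYP-D3(BJ)/def2-SVP: the same order at B3LYP-D3(BJ)/def2-TZVP in 243, the other order in none, too close to call in 23; this pair is one of those counted. When a further pair of the class is taken up, what the gap is at B3LYP-D3(BJ)/def2-SVP serves as the estimate at B3LYP-D3(BJ)/def2-TZVP, and 1.0 kcal/mol is what eight of ten keep within; a single barrier is another matter: its median move, 1.3 kcal/mol, is at least twice the gap's, 0.3 kcal/mol; the 1.0 kcal/mol comes from the spread of the gaps' moves and holds nothing of the error of either level. For this pair the gap's move is 0.1 kcal/mol: within the 1.0 kcal/mol of eight in ten; and the order stands: the lower barrier is the 4-fluorophenyl member's at B3LYP-D3(BJ)/def2-SVP and at B3LYP-D3(BJ)/def2-TZVP.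

How often such an estimate holds was counted on some computed cases of the class; for further cases it may hold less often.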